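`CO/[CH:7]=[CH:6]/[CH:8]=[CH:4]/C.O=C1OC[CH:9]=[CH:2]1`

Two bonds have to be made here, C4-C9 and C7-C2, and we write the step out in full: `CO/[CH:7]=[CH:6]/[CH:8]=[CH:4]/C.O=C1OC[CH:9]=[CH:2]1>>CO[C@@H:7]1[CH:6]=[CH:8][C@H:4](C)[C@@H:9]2COC(=O)[C@H:2]12`. On the left stand the diene `C/[CH:4]=[CH:8]/[CH:6]=[CH:7]/OC`, with the methoxy group on C7 and the methyl group on C4, and the five-membered ring `O=C1[CH:2]=[CH:9]CO1`, in which C2 sits next to the carbonyl carbon. C9 and C2 are the two atoms that meet the diene's ends, C4 and C7. C9-C2 drops to a single bond. C6-C7 drops to a single bond, C4-C8 drops to a single bond, and C8-C6 rises to a double bond. On the right, C7, C6, C8, C4, C9 and C2 make up a new six-membered ring, fused to the five-membered one.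

The step drawn here, read from left to right, is a Diels-Alder reaction.

The calculation locates the saddle point and the minima on both sides at B3LYP-D3(BJ)/def2-SVP; every other level we look at today is a single point on those geometries. At that saddle point the reacting atoms form a ring of six atoms, and it is endo: the rest of the dienophile's ring, the ring that holds C9 and C2, points towards the diene's two inner carbons, C8 and C6.

Two questions stand open for us. How high is this saddle point above the separated molecules? And how far does that number differ from one level to the next?

What follows is electronic energy at B3LYP-D3(BJ)/def2-SVP in the gas phase, with each barrier counted from the separated molecules, wherever nothing else is named. For the climb to the saddle point, the calculation comes to a barrier of 10.4 kcal/mol above the separated molecules, in electronic energy at B3LYP-D3(BJ)/def2-SVP in the gas phase. The whole step, read from left to right, carries a reaction energy of -34.3 kcal/mol between the separate, relaxed molecules of the two sides, in electronic energy at B3LYP-D3(BJ)/def2-SVP in the gas phase.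

Let us take the other levels in turn, one functional after another and then one basis set after another. Next on the board is PBE0-D3(BJ)/def2-SVP. Its single point returns a barrier of 8.5 kcal/mol above the separated molecules, in electronic energy at PBE0-D3(BJ)/def2-SVP//B3LYP-D3(BJ)/def2-SVP in the gas phase. For the whole step we write down a reaction energy of -42.7 kcal/mol between the separate, relaxed molecules of the two sides, in electronic energy at PBE0-D3(BJ)/def2-SVP//B3LYP-D3(BJ)/def2-SVP in the gas phase. From B3LYP-D3(BJ)/def2-SVP to PBE0-D3(BJ)/def2-SVP//B3LYP-D3(BJ)/def2-SVP the barrier, counted from the separated molecules, falls by 1.9 kcal/mol; both barriers are in electronic energy in the gas phase.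

Then comes ωB97X-D/def2-SVP, again as a single point. For the saddle point we now have a barrier of 13.7 kcal/mol above the separated molecules, in electronic energy at ωB97X-D/def2-SVP//B3LYP-D3(BJ)/def2-SVP in the gas phase. The step as a whole carries a reaction energy of -41.8 kcal/mol between the separate, relaxed molecules of the two sides, in electronic energy at ωB97X-D/def2-SVP//B3LYP-D3(BJ)/def2-SVP in the gas phase. From B3LYP-D3(BJ)/def2-SVP to ωB97X-D/def2-SVP//B3LYP-D3(BJ)/def2-SVP the barrier, counted from the separated molecules, rises by 3.3 kcal/mol; both barriers are in electronic energy in the gas phase.

The last entry on the board is one more single point. The saddle point here stands at a barrier of 18.8 kcal/mol above the separated molecules, in electronic energy at ωB97X-D/def2-TZVP//B3LYP-D3(BJ)/def2-SVP in the gas phase. For the whole step we note a reaction energy of -33.3 kcal/mol between the separate, relaxed molecules of the two sides, in electronic energy at ωB97X-D/def2-TZVP//B3LYP-D3(BJ)/def2-SVP in the gas phase. From B3LYP-D3(BJ)/def2-SVP to ωB97X-D/def2-TZVP//B3LYP-D3(BJ)/def2-SVP the barrier, counted from the separated molecules, rises by 8.4 kcal/mol; both barriers are in electronic energy in the gas phase.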